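`CC(C)(C)[C@H:3]([CH:1]=[CH2:4])[O:2][C:7](C(F)(F)F)=[NH:9]`

The bond to be made is N9-C4 and the bond to be broken is O2-C3 in the reaction `CC(C)(C)[C@H:3]([CH:1]=[CH2:4])[O:2][C:7](C(F)(F)F)=[NH:9]>>CC(C)(C)/[CH:3]=[CH:1]/[CH2:4][NH:9][C:7](C(F)(F)F)=[O:2]`. The step drawn here, read from left to right, is a [3,3]-sigmatropic rearrangement of an allylic imidate to an amide (the Overman type). On the left stands the allylic imidate. Its C3 is a stereocentre and carries a hydrogen, a tert-butyl group, O2 and the vinyl group made of C1 and C4. C4 is the methylene end of that vinyl group. O2 is also bonded to C7, and C7 bears a trifluoromethyl group and a double bond to N9, which carries one hydrogen. On the right stands the amide, in which N9 carries one hydrogen and is joined to both C4 and C7. C7-O2 rises to a double bond, and N9-C7 drops to a single bond. C3-C1 rises to a double bond, and C1-C4 drops to a single bond. The new double bond is drawn with the E configuration, with the tert-butyl group and one hydrogen on C3, so the product has no stereocentre at C3. A reaction energy is the difference between the reactant and the product, each at its lowest located minimum; one set of geometries, optimised at B3LYP-D3(BJ)/def2-SVP, serves both levels; the energies are electronic, in the gas phase. For this step the calculation gives a reaction energy of -18.1 kcal/mol at B3LYP-D3(BJ)/def2-SVP and of -15.3 kcal/mol at ωB97M-V/def2-TZVP; the shift is +2.8 kcal/mol. For this class (279 counted steps), the same change of level shifts the reaction energy by +2.6 kcal/mol in the median, by +0.6 kcal/mol to +4.7 kcal/mol in eight of ten; this step, one of those counted, lies inside that span. Given a further step of the class, its reaction energy at B3LYP-D3(BJ)/def2-SVP plus 2.6 kcal/mol stands for the one at ωB97M-V/def2-TZVP, give or take 2.1 kcal/mol, as far as that span reaches from the median; what the margin covers is the shift's spread among the counted steps, not the error of either level. Applied to this step, the rule turns -18.1 kcal/mol into -15.5 kcal/mol (plus 2.6 kcal/mol), where ωB97M-V/def2-TZVP gives -15.3 kcal/mol; 0.2 kcal/mol apart, inside the margin.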